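`C/[N+:5]([CH2-:6])=[CH:9]/[C:3](C)=O.CS[C:8]#[CH:2]`

Two new bonds have to be made in this step, C9-C8 and C6-C2, and the drawing shows no bond that breaks outright. The whole job as drawn is `C/[N+:5]([CH2-:6])=[CH:9]/[C:3](C)=O.CS[C:8]#[CH:2]>>CS[C:8]1=[CH:2][CH2:6][N:5](C)[C@@H:9]1[C:3](C)=O`. The step drawn here, read from left to right, is a 1,3-dipolar cycloaddition of an azomethine ylide to an alkyne.

Start with the partner on the left, `[CH2-:6]/[N+:5](C)=[CH:9]\[C:3](C)=O`. N5 carries a formal plus charge and a methyl group. It is joined to C6, the methylene end with the formal minus charge, and by a double bond to C9. C9 holds one hydrogen and an acetyl group, attached through C3. The partner on the right, `[CH:2]#[C:8]SC`, is a terminal alkyne: C8 carries the methylthio group and C2 carries the hydrogen. The labels give the connections as drawn: C6 goes to C2 and C9 goes to C8, which puts the carbon with the methylthio group right next to the carbon with the acetyl group. C8-C2 is drawn as a triple bond in the alkyne and as a double bond in the product, and N5-C9 goes from a double bond to a single bond. The product, `CS[C:8]1=[CH:2][CH2:6][N:5](C)[C@@H:9]1[C:3](C)=O`, is a five-membered ring with one nitrogen, and that nitrogen carries no formal charge. C9 is drawn there as a stereocentre.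

Three things are open for anyone planning this reaction: where the transition state lies, how high it stands, and how the two new bonds share the work. Throughout, energies are given in electronic energy at B3LYP-D3(BJ)/def2-SVP in the gas phase and a barrier is counted from the complex of the two partners, unless something else is named. For the bonds, by bond order is meant the Wiberg bond order in the IAO basis.

Where on the path does the transition state lie? 28% of the stretch of the path in which the bonds change lies before the transition state. The atoms to watch there are C9 with C8 and C6 with C2. 28% into the stretch of the path in which the bonds change, the electronic energy at B3LYP-D3(BJ)/def2-SVP in the gas phase stands at 6.3 kcal/mol above the complex of the two partners; C9-C8 is 2.63 Å long (bond order 0.16), C6-C2 is 2.26 Å long (0.29).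

How high is the climb to the transition state for C6-C2 and C9-C8? The calculation gives the step a barrier of 6.3 kcal/mol in electronic energy above the complex of the two partners at B3LYP-D3(BJ)/def2-SVP in the gas phase. Beside it stands a barrier of 8.4 kcal/mol in electronic energy above the complex of the two partners at ωB97M-V/def2-TZVP//B3LYP-D3(BJ)/def2-SVP in the gas phase.

How far have C9-C8 and C6-C2 come at that point? Early or late is judged here by the bond orders: on average the two forming bonds have come 22% of their way at the transition state (early under 40%, late over 60%), which makes it early; the place on the way, in per cent of the stretch, is a second measure.

Do C6-C2 and C9-C8 form together, or one after the other? Along the path C6-C2 changes before C9-C8. C6-C2 is half changed at 41% of the stretch of the path in which the bonds change, and C9-C8 is half changed at 63% of that stretch. Along the path the bonds change in one stage.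

Then look again at C9-C8 and C6-C2. 97% into the stretch of the path in which the bonds change, the electronic energy at B3LYP-D3(BJ)/def2-SVP in the gas phase stands at 45.0 kcal/mol below the complex of the two partners; C9-C8 is 1.69 Å long (bond order 0.87), C6-C2 is 1.54 Å long (0.98). From the point at 97% of that stretch the energy has 13.7 kcal/mol yet to fall to the minimum at the product end of the path. For the step as a whole, the computed result is a reaction energy that comes to -58.7 kcal/mol in electronic energy between the minima at the two ends of the path at B3LYP-D3(BJ)/def2-SVP in the gas phase.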